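Start with what the forecaster could see, and what it could not. It had the drawn structures, the list of bonds that change, and the question. It had no energy, no length and no bond order from any calculation. You are in the same position for the next minute, so look with me at `C=C[CH:8]([NH2:7])[CH2:5][C:3](C)=O>>C=C[CH:8]=[CH2:5].C[C:3](=O)[NH2:7]`.

What must happen? The amino nitrogen N7 sits on C8, and C8 also bears a vinyl group. C8 is joined to the methylene carbon C5, and C5 is joined to the carbonyl carbon C3. C3-N7 forms. C3-C5 breaks, and N7-C8 breaks. C8-C5 rises to a double bond. Out come the diene `C=C[CH:8]=[CH2:5]` and the amide `C[C:3]([NH2:7])=O`. The reacting atoms N7, C3, C5 and C8 form a ring of four atoms at the transition state.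

How did the forecaster get from there to its guesses? The forecaster reasoned that orbitals would overlap poorly in so small a ring, so it expected a costly step. It expected some relief from the vinyl group, which should stabilise the growing diene as N7-C8 loosens. The forecaster thought that the carbonyl carbon would take up the incoming nitrogen readily, and that the stability of the amide would help the energetics. The forecaster argued that C3-N7 should already be substantially developed, because it would have to make up for the loss of C3-C5. It pictured C3-C5 as clearly stretched. The forecaster judged both bonds to be roughly midway, so it guessed a central transition state.

Now to the optimised saddle point, beginning with the new bond. There the geometry has C3-N7 at 1.56 Å at the transition state, against C3-N7 at 1.36 Å at the product end of the path. On that distance, the blind forecast of 1.90 Å for C3-N7 at the transition state was 0.34 Å too long.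

And the carbon-carbon bond that is given up? You start from C3-C5 at 1.53 Å at the reactant end of the path and arrive at C3-C5 at 1.80 Å at the transition state. The forecast of 2.05 Å for C3-C5 was 0.25 Å too long. The third bond of the ring shows N7-C8 at 2.04 Å.

How far has each bond come? One convention is needed here: the charges are IAO charges and the bond orders are of Wiberg's kind, in the IAO basis, at B3LYP-D3(BJ)/def2-SVP. In these terms, C3-N7 stands at 65% of its change in bond order at the transition state, and C3-C5 stands at 39% of its change in bond order. For the nitrogen's old bond, N7-C8 stands at 61% of its change in bond order. As a mean, the three forming and breaking bonds have made 55% of their change in bond order on average. Where on the path does that put the saddle point? The blind forecast that the transition state would be central holds: the saddle point is central.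

What moves in the imaginary mode? The saddle point has a single imaginary frequency of 551i cm-1; within it, N7-C8 makes up 51% of the stretching of the three forming and breaking bonds in the imaginary mode, and C3-C5 makes up 42% of the stretching of the three forming and breaking bonds in the imaginary mode.

That leaves the height of the climb. For the energies, the level is M06-2X/def2-TZVP//B3LYP-D3(BJ)/def2-SVP in the gas phase and the energies are given in electronic energy, unless something else is named; a barrier is counted from the minimum at the reactant end of the path. The geometry's own method yields a barrier of 57.8 kcal/mol in electronic energy above the minimum at the reactant end of the path at B3LYP-D3(BJ)/def2-SVP in the gas phase. A second functional on the same geometries returns a barrier of 63.6 kcal/mol in electronic energy above the minimum at the reactant end of the path at ωB97M-V/def2-TZVP//B3LYP-D3(BJ)/def2-SVP in the gas phase. The calculation finds a barrier of 63.9 kcal/mol in electronic energy above the minimum at the reactant end of the path at M06-2X/def2-TZVP//B3LYP-D3(BJ)/def2-SVP in the gas phase. Set against this number, the blind forecast of 45.0 kcal/mol for the barrier in electronic energy above the minimum at the reactant end of the path at M06-2X/def2-TZVP//B3LYP-D3(BJ)/def2-SVP in the gas phase was 18.9 kcal/mol too low.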